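Question: in the reaction `COC(=O)[N-:2][N+:4](C)=[CH2:3].C[Se][CH:8]=[CH2:5]>>COC(=O)[N:2]1[N:4](C)[CH2:3][C@@H:8]([Se]C)[CH2:5]1`, which bonds change between which atoms, what does each reacting atom bear, and what barrier does the calculation give?

In the azomethine imine `[CH2:3]=[N+:4](C)[N-:2]C(=O)OC`, a methoxycarbonyl group sits on the anionic nitrogen N2, and a methyl group sits on the cationic nitrogen N4, next to the methylene end C3. In the alkene `[CH2:5]=[CH:8][Se]C`, a methylseleno group and one hydrogen sit on C8, and C5 is a terminal methylene carbon. The step drawn here, read from left to right, is a 1,3-dipolar cycloaddition of an azomethine imine to an alkene.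

The azomethine imine brings the three-atom chain N2, N4, C3, with a formal negative charge on N2, a formal positive charge on N4 and a double bond between N4 and C3. The alkene brings the two carbons C8 and C5, joined by a double bond. Two bonds form. C3-C8 joins the methylene end of the azomethine imine to the carbon that bears selenium, and N2-C5 joins the nitrogen that bears the methoxycarbonyl group to the terminal carbon of the alkene. C3-N4 drops to a single bond, and C8-C5 drops to a single bond. The nitrogen-nitrogen bond stays in place. The transition state of this step has the exo shape.

New in the product `COC(=O)[N:2]1[CH2:5][C@H:8]([Se]C)[CH2:3][N:4]1C` is a saturated five-membered ring of N2, N4, C3, C8 and C5, which carries no formal charges. C8 is now a stereocentre, and it bears the methylseleno group and one hydrogen.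

Both barriers are electronic energies in the gas phase, counted from the separated molecules, on geometries from B3LYP-D3(BJ)/def2-SVP. From B3LYP/def2-SVP to B3LYP-D3(BJ)/def2-SVP this step's barrier goes from 11.7 kcal/mol to 2.7 kcal/mol: by -9.0 kcal/mol. The 95 steps of its class computed alike show -9.6 kcal/mol in the median for that change, eight of ten between -10.3 kcal/mol and -8.2 kcal/mol: this step lies inside that span. A next step of this class computed alike: its barrier at B3LYP/def2-SVP plus the class's median, give or take 1.4 kcal/mol, is what to expect at B3LYP-D3(BJ)/def2-SVP: it held in eight of ten or more of these steps. This step's own sum, 2.1 kcal/mol, misses its barrier at B3LYP-D3(BJ)/def2-SVP by 0.6 kcal/mol: within the allowance; with nothing added the two barriers lie 9.0 kcal/mol apart; this step is one of the 95 steps counted.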